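Note to self on this one. The forecaster could see the structures, the bonds that change, the level, the medium and the question; it could see no number of the calculation. The step as drawn: `O=[S@@:6]1[CH2:8][CH:7]=[CH:1][C@@H:9](C2CC2)[O:4]1>>O=[S:6]=[O:4].C1CC1/[CH:9]=[CH:1]/[CH:7]=[CH2:8]`. The step drawn here, read from left to right, is a retro-hetero-Diels-Alder loss of sulfur dioxide from a sultine to a diene.

Reading the drawing: the ring holds six atoms, S6, C8, C7, C1, C9 and O4. S6 also carries an oxygen outside the ring, C9 carries the cyclopropyl group, and C7 and C1 share the double bond. Two bonds break, C8-S6 and C9-O4. C8-C7 rises to a double bond, C1-C9 rises to a double bond and C7-C1 drops to a single bond, while O4-S6 gains double-bond character in the sulfur dioxide that leaves.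

From these structures the forecaster pictured one pericyclic transition state with both bonds stretched. It reasoned that C8-S6 would start long and rather weak. Sulfur should comfortably take up the electron density of the departing bond. The forecaster judged C9-O4 to be shorter and stronger at the start. The cyclopropyl group should stabilise partial positive charge at C9. The forecaster expected C9-O4 to stretch past its normal length. C8-S6 would stretch even further in absolute terms, simply because it would start longer. The forecaster expected the proportional stretch of the two to be comparable. It reasoned that both products would be stabilised, the diene by conjugation and sulfur dioxide by its two strong double bonds. The forecaster concluded that the step should be exothermic or nearly thermoneutral, and that the transition state should lie roughly midway. It expected both bonds to be partly broken there and the diene partly formed. The forecaster guessed a figure for the barrier and for each of the two lengths.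

Now the calculation. It finds an exo transition state in which the reacting atoms form a ring of six atoms, with a single imaginary frequency of 328i cm-1.

Take the sulfur side of the ring. The path runs from C8-S6 measuring 1.85 Å at the reactant end of the path to C8-S6 measuring 2.22 Å at the transition state. Concerning this bond, the forecast of 2.45 Å for C8-S6 was 0.23 Å too long.

On the oxygen side the path runs from C9-O4 measuring 1.44 Å at the reactant end of the path to C9-O4 measuring 1.99 Å at the transition state. The forecast of 2.10 Å for C9-O4 was 0.11 Å too long, which counts as a hit. The guess that C8-S6 would stretch further in absolute terms does not hold: it remains the longer bond, but C9-O4 lengthens more.

How far have the bonds come in electronic terms? The charges are IAO charges and the bond orders are of Wiberg's kind, in the IAO basis, at B3LYP-D3(BJ)/def2-SVP. The breaking pair shows C8-S6 with a bond order of 0.48 at the transition state and C9-O4 with a bond order of 0.38. The carbon chain shows C8-C7 with a bond order of 1.33, C1-C9 with a bond order of 1.31 and C7-C1 with a bond order of 1.52. Then comes O4-S6 with a bond order of 1.09. Put as progress, C8-S6 stands at 48% of its change in bond order, and C9-O4 stands at 60% of its change in bond order. The two breaking bonds have made 54% of their change in bond order on average. As for the look of the saddle point, the blind forecast that the transition state would be central holds: the saddle point is central.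

That leaves the height of the climb. Barriers are counted from the reactant at its lowest located minimum; unless something else is named they are given in electronic energy, in the gas phase, at ωB97M-V/def2-TZVP//B3LYP-D3(BJ)/def2-SVP. For this step the calculation arrives at a 21.9 kcal/mol barrier in electronic energy above the reactant at its lowest located minimum at ωB97M-V/def2-TZVP//B3LYP-D3(BJ)/def2-SVP in the gas phase. The blind forecast of 27.0 kcal/mol for the barrier in electronic energy above the reactant at its lowest located minimum at ωB97M-V/def2-TZVP//B3LYP-D3(BJ)/def2-SVP in the gas phase was 5.1 kcal/mol too high.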